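Let us start with the ring in front of you, `O=C[C:8]1=[CH:6][CH2:1][O:2][S@@:9](=O)[CH2:7]1`. What sits on and around the atoms that matter? Count round it and you find six ring atoms: C8, C6, C1, O2, S9 and C7. C8 carries the aldehyde group and a double bond to C6. C7 is a methylene group between C8 and S9. C1 is a methylene group between C6 and O2. The sulfur S9 has three neighbours: O2 and C7 in the ring, and a doubly bonded oxygen outside it.

Now the reaction as drawn: `O=C[C:8]1=[CH:6][CH2:1][O:2][S@@:9](=O)[CH2:7]1>>O=C[C:8]([CH:6]=[CH2:1])=[CH2:7].O=[S:9]=[O:2]`. What has to happen to that ring? Two bonds break, C7-S9 and C1-O2. The ring opens into two molecules, `[CH2:1]=[CH:6][C:8](=[CH2:7])C=O` and `O=[S:9]=[O:2]`. Follow the atoms across the arrow and you can read off the rest. C7-C8 rises to a double bond. C6-C1 rises to a double bond. C8-C6 drops to a single bond. O2-S9 gains double-bond character. The four carbons C1, C6, C8 and C7 stay in one chain, with C1 and C7 as its two ends, and the aldehyde group stays on C8.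

So where is the fork? The bonds give you none: each path breaks the same two bonds and ends in the same two molecules. The paths go by two names instead, endo and exo. The exo path is drawn from `O=C[C:8]1=[CH:6][CH2:1][O:2][S@:9](=O)[CH2:7]1`, and if you set that beside the first drawing, the mark at S9 is the one thing that differs. The two drawings are mirror images, but the fork does not lie there: either enantiomer can take either path. Two questions are open, then. What do the breaking bonds look like at each transition state? And how high does each barrier stand?

On each path the reacting atoms form a ring of six atoms at the transition state. Start with the endo path, where the saddle point shows C7-S9 at 2.30 Å and C1-O2 at 2.00 Å at the endo transition state. Now turn to the exo path, where the optimised structure has C7-S9 at 2.33 Å and C1-O2 at 2.00 Å at the exo transition state. Where do these structures stand between the ring and the two molecules? You need a measure for that, and here the bond orders are of Wiberg's kind, in the IAO basis, at B3LYP-D3(BJ)/def2-SVP. Placed along the path, the transition state is central in both paths.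

What does it take to reach these structures? One convention comes in here: unless something else is named, an energy here is an electronic energy at ωB97M-V/def2-TZVP on geometries from B3LYP-D3(BJ)/def2-SVP in the gas phase, and a barrier is counted from the reactant at its lowest located minimum. Set the two paths on that common zero. From the endo path to the exo path the barrier in electronic energy above the reactant at its lowest located minimum at ωB97M-V/def2-TZVP//B3LYP-D3(BJ)/def2-SVP in the gas phase goes up by 1.3 kcal/mol, from 29.1 kcal/mol to 30.4 kcal/mol. Where does that leave the fork? The endo path is favoured over the exo path, of the paths computed.

What separates the two transition states? Put the breaking bonds side by side, and the two paths are about the same in the C1-O2 distance, the share of its change in bond order that C7-S9 has made and the share of its change in bond order that C1-O2 has made, all at the transition state. Now look once more at the other breaking bond: the calculation has a C7-S9 distance of 2.30 Å at the endo transition state, beside a C7-S9 distance of 2.33 Å at the exo transition state.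

And what about the two sides of the reaction? You have seen that each path ends in the same two molecules. The reaction energy in electronic energy between the separate, relaxed molecules of the two sides at ωB97M-V/def2-TZVP//B3LYP-D3(BJ)/def2-SVP in the gas phase on the endo path, 12.6 kcal/mol, and that on the exo path, 12.6 kcal/mol, are about the same. Take one last look at the barriers, this time on the geometries' own footing: the barrier in electronic energy above the reactant at its lowest located minimum at B3LYP-D3(BJ)/def2-SVP in the gas phase on the endo path, 25.0 kcal/mol, and that on the exo path, 25.2 kcal/mol, are about the same.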